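`CCC[NH2+:1][BH3-:6].CCC[CH:4]=[O:5]`

Study notes on this step, for later. Two bonds to make, H1-O5 and H6-C4, and two to break, H1-N1 and B6-H6, in `CCC[NH2+:1][BH3-:6].CCC[CH:4]=[O:5]>>CCC[NH:1][BH2:6].CCC[CH2:4][OH:5]`. As drawn, from left to right, this step is a transfer of two hydrogens from an amine borane to a carbonyl group.

Reading the drawing: in `CCC[NH2+:1][BH3-:6]`, N1 carries H1 and B6 carries H6, with a formal plus charge on N1 and a formal minus charge on B6, and N1 also holds a propyl chain. In `CCC[CH:4]=[O:5]`, C4 and O5 share a double bond, and C4 ends a propyl chain too. So H1 has to pass from N1 to O5, and H6 from B6 to C4. C4-O5 drops to a single bond. On the right, `CCC[NH:1][BH2:6]` is drawn with no charges and has N1 still attached to B6, and `CCC[CH2:4][OH:5]` carries the former H1 on O5 and the former H6 on C4. The molecule with C4 takes up both hydrogens, and the molecule with N1 gives both up.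

Now the path itself, which needs a convention for the energies. From here on, unless something else is named, barriers are counted from the complex of the two partners and given in electronic energy, in the gas phase, at B3LYP-D3(BJ)/def2-SVP. Bond orders are Wiberg bond orders in the IAO basis.

Atoms to watch on the way: H6 with B6 and C4, and H1 with N1 and O5. The point at 25% of the stretch of the path in which the bonds change has an electronic energy at B3LYP-D3(BJ)/def2-SVP in the gas phase of 8.3 kcal/mol above the complex of the two partners, with 1.55 Å for H1-O5 (bond order 0.14), 1.69 Å for H6-C4 (0.18), 1.05 Å for H1-N1 (0.74), 1.25 Å for B6-H6 (0.77).

Where does the transition state lie? The transition state comes at 41% of the stretch of the path in which the bonds change. How far have the four forming and breaking bonds come there, in bond order? The four forming and breaking bonds have made 40% of their change in bond order at the transition state, on average: by that measure (under 40% early, over 60% late) it is central; where it lies on the way, in per cent of the stretch, is another measure. And how high is that saddle point? The calculation finds a barrier of 11.3 kcal/mol above the complex of the two partners, in electronic energy at B3LYP-D3(BJ)/def2-SVP in the gas phase. Beside it stands a barrier of 15.8 kcal/mol above the complex of the two partners, in electronic energy at ωB97M-V/def2-TZVP//B3LYP-D3(BJ)/def2-SVP in the gas phase.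

Next, H1 and its two bonds. Do H1-O5 and H1-N1 change one after the other, or as a pair? Along the path H1-O5 and H1-N1 change together. In numbers, H1-O5 has made half of its change by 45% of the stretch of the path in which the bonds change, and H1-N1 has made half of its change by 46% of that stretch. H1-O5 and H1-N1 are about equally far along at the transition state.

Now H6, with B6-H6 and H6-C4: how do these two stand at the transition state? At the transition state, B6-H6 and H6-C4 are about equally far along. Along the path the bonds change in one stage.

Further on, back to H1 at O5 and H6 at C4. The point at 96% of the stretch of the path in which the bonds change has an electronic energy at B3LYP-D3(BJ)/def2-SVP in the gas phase of 8.4 kcal/mol below the complex of the two partners, with 0.97 Å for H1-O5 (bond order 0.80), 1.11 Å for H6-C4 (0.89), 1.90 Å for H1-N1 (0.07), 2.02 Å for B6-H6 (0.05). The path goes on beyond the point at 96% of that stretch: the energy there is still 5.8 kcal/mol above the minimum at the product end of the path. The step has a reaction energy that comes to -14.2 kcal/mol between the minima at the two ends of the path, in electronic energy at B3LYP-D3(BJ)/def2-SVP in the gas phase.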